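Start with the groups in the drawing: `CC(C)(C)O[C:9]1=[CH:2][C:1](=[O:8])[C:7](=[O:6])[N:4]1C>>CC(C)(C)O/[C:9](=[N:4]\C)[CH:2]=[C:1]=[O:8].[C-:7]#[O+:6]`. The ring of the reactant has five atoms. C9 carries a tert-butoxy group and is double-bonded to C2, while N4 carries a methyl group. C7 and C1 are neighbouring carbonyl carbons, C7 with O6 and C1 with O8, and C7 is also bonded to N4.

The step drawn here, read from left to right, is a loss of carbon monoxide from a pyrrole-2,3-dione to an imidoylketene.

The N4-C7 and C7-C1 bonds break, and C7 leaves with O6 as carbon monoxide. In the open chain, N4-C9 rises to a double bond, C2-C9 drops to a single bond and C1-C2 rises to a double bond, while in the carbon monoxide C7-O6 rises to a triple bond.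

From the structures one would expect the tert-butoxy group on C9 to feed electron density toward C1 and to weaken the C7-C1 bond. The forecaster reasoned that the methyl-bearing nitrogen should help the new imine form. Against this, the reactant would lose its amide link, and carbon monoxide would have to form at a cost in electronic energy. It guessed a barrier from that balance. It expected the reaction to be uphill in electronic energy. The forecaster reasoned that a stable amide and an enone would be traded for a ketene and free carbon monoxide. Conjugation in the open product should repay only part of that.

Now the height of the climb. Unless something else is named, an energy here is an electronic energy at ωB97M-V/def2-TZVP on geometries from B3LYP-D3(BJ)/def2-SVP in the gas phase, and a barrier is counted from the reactant at its lowest located minimum. The calculation finds a barrier of 45.5 kcal/mol in electronic energy above the reactant at its lowest located minimum at ωB97M-V/def2-TZVP//B3LYP-D3(BJ)/def2-SVP in the gas phase. The blind forecast of 36.0 kcal/mol for the barrier in electronic energy above the reactant at its lowest located minimum at ωB97M-V/def2-TZVP//B3LYP-D3(BJ)/def2-SVP in the gas phase lies 9.5 kcal/mol under the calculated value.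

Zero-point energy is the vibrational energy that a molecule keeps even at absolute zero. With that term included, the saddle point stands at a barrier of 41.8 kcal/mol in electronic energy with zero-point energy above the reactant at its lowest located minimum at ωB97M-V/def2-TZVP//B3LYP-D3(BJ)/def2-SVP in the gas phase. Turning to enthalpy, the step shows a barrier of 42.6 kcal/mol in enthalpy above the reactant at its lowest located minimum at ωB97M-V/def2-TZVP//B3LYP-D3(BJ)/def2-SVP in the gas phase. Free energy comes next, with a barrier of 39.9 kcal/mol in free energy (harmonic, 1 atm) above the reactant at its lowest located minimum at ωB97M-V/def2-TZVP//B3LYP-D3(BJ)/def2-SVP in the gas phase. Changing the standard state gives a barrier of 39.9 kcal/mol in free energy (harmonic, 1 M) above the reactant at its lowest located minimum at ωB97M-V/def2-TZVP//B3LYP-D3(BJ)/def2-SVP in the gas phase. Handling the low modes differently gives a barrier of 40.7 kcal/mol in free energy (low modes after Grimme, 1 atm) above the reactant at its lowest located minimum at ωB97M-V/def2-TZVP//B3LYP-D3(BJ)/def2-SVP in the gas phase. With both changes in place, the step has a barrier of 40.7 kcal/mol in free energy (low modes after Grimme, 1 M) above the reactant at its lowest located minimum at ωB97M-V/def2-TZVP//B3LYP-D3(BJ)/def2-SVP in the gas phase.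

Now the end of the path. The step has a reaction energy of 30.4 kcal/mol in electronic energy between the minima at the two ends of the path at ωB97M-V/def2-TZVP//B3LYP-D3(BJ)/def2-SVP in the gas phase. The step shows a reaction energy of 38.7 kcal/mol in electronic energy between the minima at the two ends of the path at B3LYP-D3(BJ)/def2-SVP in the gas phase. The reaction has a reaction energy of 33.0 kcal/mol in electronic energy between the separate, relaxed molecules of the two sides at ωB97M-V/def2-TZVP//B3LYP-D3(BJ)/def2-SVP in the gas phase. The blind forecast of 8.0 kcal/mol for the reaction energy in electronic energy between the separate, relaxed molecules of the two sides at ωB97M-V/def2-TZVP//B3LYP-D3(BJ)/def2-SVP in the gas phase lies 25.0 kcal/mol under the calculated value.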